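Read this step for the groups that sit on its reacting atoms: `C/[CH:7]=[NH+:6]/[CH2-:8].O[CH3:2]>>C[CH2:7][NH:6][CH2:8][CH2:2]O`. What changes in this step is this: a carbon-carbon bond forms, a carbon-hydrogen bond forms, a carbon-hydrogen bond breaks and a carbon-nitrogen double bond becomes a single bond; the class of this step holds steps that start from two molecules, taken from a public data set and computed anew, that share one pattern of such changes with it. The sorting looks at the changing bonds and at which of them share an atom, at nothing beyond in the molecules; the members hold up to 10 non-hydrogen atoms.

What is the first molecule? Its backbone is the three-atom chain C7, N6, C8. C7 carries a methyl group and one hydrogen, and a double bond joins it to N6. N6 carries one hydrogen and the formal positive charge. C8 is a methylene end on N6 and carries the formal negative charge, so the molecule as a whole is neutral. And the second molecule? It is methanol: C2 carries the hydroxyl group and three hydrogens, one of them H2.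

Which bonds change? C2-H2 breaks, C7-H2 forms, and C2-C8 forms between the methylene end and the methanol carbon. C7-N6 drops to a single bond. What do the reacting atoms make at the saddle point? They form a ring of five atoms: C2, H2, C7, N6 and C8.

What is new in the product? It is an open chain in which C7 bears two hydrogens, one of them the former H2, and C2 bears two hydrogens and its new bond to C8. N6 carries no formal charge, and C8 no formal charge.

Electronic energies in the gas phase, barriers from the separated molecules; both levels on geometries from B3LYP-D3(BJ)/def2-SVP. This step's barrier reads 32.1 kcal/mol at M06-2X/def2-TZVP and 31.0 kcal/mol at ωB97M-V/def2-TZVP, a move by -1.1 kcal/mol. The class's own record, 78 steps computed alike: a median move of -1.2 kcal/mol, eight of ten from -1.8 kcal/mol to -0.5 kcal/mol: this step lies inside that span. What carries over to a next step computed alike is the barrier at M06-2X/def2-TZVP plus the class's median, with an allowance of 0.7 kcal/mol, as an estimate of the barrier at ωB97M-V/def2-TZVP: in the class itself that held for eight of ten or more of the steps. If nothing is added, this step's barrier at M06-2X/def2-TZVP is 1.1 kcal/mol off the one at ωB97M-V/def2-TZVP; the class's median added gives a sum of 30.9 kcal/mol, 0.1 kcal/mol away: within the allowance. The 78 steps counted include this step.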